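Question: what changes between the two sides of `C[N+:3]([C-:7](c1ccccc1)[CH:9]=[CH2:6])=[CH2:8]>>C[N:3]1[C:7](c2ccccc2)=[CH:9][CH2:6][CH2:8]1`, and what margin does a further step of its class need?

Answer: on the left, N3 carries a methyl group and a formal positive charge, and a double bond joins it to C8, a methylene end. C7, the neighbour of N3, carries a phenyl group, a formal negative charge and a vinyl group, whose inner carbon C9 bears one hydrogen and whose outer carbon C6 is a second methylene end.

The step drawn here, read from left to right, is a 1,5-electrocyclisation of a C-vinyl azomethine ylide.

The reactant is an overall neutral open chain apart from its phenyl ring. The product `C[N:3]1[CH2:8][CH2:6][CH:9]=[C:7]1c1ccccc1` is a cyclic amine with a ring of five atoms, four carbons and one nitrogen, and it carries no formal charge. The new bond is C8-C6, which joins the two methylene ends and closes that ring. N3-C8 drops to a single bond, C9-C6 drops to a single bond, and C7-C9 rises to a double bond. No pair of atoms loses its bond altogether. In the product, N3 is an amine nitrogen with three single bonds, and the phenyl group stands on an alkene carbon, C7.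

Electronic energies in the gas phase are used throughout; one set of geometries, optimised at B3LYP-D3(BJ)/def2-SVP, serves both levels; a reaction energy is the difference between the reactant and the product, each at its lowest located minimum. From M06-2X/def2-TZVP to ωB97M-V/def2-TZVP this step's reaction energy goes from -42.5 kcal/mol to -46.8 kcal/mol, a shift of -4.3 kcal/mol. Among the 124 steps counted for this class, the shift has its median at -3.5 kcal/mol; -4.4 kcal/mol to -2.1 kcal/mol holds eight of ten; among those counted, this step lies inside that span. On a further step of the class, the class's rule gives that step's reaction energy at ωB97M-V/def2-TZVP as the one at M06-2X/def2-TZVP less 3.5 kcal/mol, with a margin of 1.4 kcal/mol, as far as that span reaches from the median; that margin is on the change of level alone. On this step: -42.5 kcal/mol less 3.5 kcal/mol gives -46.0 kcal/mol; the value computed at ωB97M-V/def2-TZVP is -46.8 kcal/mol, a gap of 0.8 kcal/mol, inside the margin.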